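The reaction `O=[CH:2][CH2:5][N:7]=[O:9]>>O=[CH:2][N+:7]([O-:9])=[CH2:5]` starts from a two-carbon chain with a nitroso group at one end: the methylene carbon C5 sits between the formyl carbon C2 and the nitroso nitrogen N7, which is double-bonded to O9. What changes in this step is this: a carbon-nitrogen bond forms, a carbon-carbon bond breaks, a carbon-nitrogen single bond becomes a double bond and a nitrogen-oxygen double bond becomes a single bond; the class of this step holds steps that start from one molecule, taken from a public data set and computed anew, that share one pattern of such changes with it. The sorting looks at the changing bonds and at which of them share an atom, at nothing beyond in the molecule; the members hold up to 9 non-hydrogen atoms. C2 bears one hydrogen and the carbonyl oxygen, C5 bears two hydrogens, and N7 has two neighbours, C5 and O9. The reactant `O=[CH:2][CH2:5][N:7]=[O:9]` is open-chain and carries no formal charge. Both groups stand on the same carbon, so C2 and N7 are one atom apart, joined through C5. The formyl group changes its point of attachment: C5-C2 breaks, and a new bond C2-N7 forms, in the same step. N7-O9 drops to a single bond and C5-N7 rises to a double bond. At the saddle point, C2, C5 and N7 form a three-membered ring, with O9 outside it. The product `[CH2:5]=[N+:7]([O-:9])[CH:2]=O` is a nitrone: N7 now has three neighbours and a positive formal charge, O9 bears a negative formal charge, C5 is a terminal methylene group, and the formyl group sits on nitrogen. Both barriers are electronic energies in the gas phase, counted from the minimum at the reactant end of the path, on geometries from B3LYP-D3(BJ)/def2-SVP. Between B3LYP-D3(BJ)/def2-SVP and ωB97M-V/def2-TZVP this step's barrier moves by +4.4 kcal/mol: from 33.4 kcal/mol to 37.8 kcal/mol. For that change the class's median is +4.0 kcal/mol over 33 steps computed alike; eight of ten lie between +2.6 kcal/mol and +5.7 kcal/mol; this step lies inside that span. The barrier at ωB97M-V/def2-TZVP of a next step computed alike is estimated by its barrier at B3LYP-D3(BJ)/def2-SVP with the class's median added, give or take 1.7 kcal/mol: of the steps counted, eight of ten or more bear that out. Left as it stands, this step's 33.4 kcal/mol at B3LYP-D3(BJ)/def2-SVP lies 4.4 kcal/mol from its barrier at ωB97M-V/def2-TZVP; with the median added the sum reads 37.4 kcal/mol and misses by 0.4 kcal/mol: within the allowance. This step belongs to the 33 steps counted.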